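`C=C/[CH:7]=[N+:2](/C)[O-:6].O=C1OC[CH:5]=[CH:1]1`

C7-C5 and O6-C1 have to be made in `C=C/[CH:7]=[N+:2](/C)[O-:6].O=C1OC[CH:5]=[CH:1]1>>C=C[C@H:7]1[N:2](C)[O:6][C@H:1]2C(=O)OC[C@@H:5]12`. I read the drawing. On the left no bond is lost outright. C7-N2 drops to a single bond. C5-C1 drops to a single bond.

The step drawn here, read from left to right, is a 1,3-dipolar cycloaddition of a nitrone to an alkene.

Now the atoms, one at a time. C7 carries the vinyl group and a double bond to N2. N2 bears the methyl group and a formal positive charge. O6 bears the formal negative charge. So C7, N2 and O6 are the three-atom unit. The partner is a ring of five atoms with an ester group in it. C1 stands next to the carbonyl carbon. C5 stands next to the ring methylene. In the product, C7, N2, O6, C1 and C5 make a new ring, and the vinyl group stays on C7.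

I move on to the geometry. The saddle point and the minima on both sides were optimised at B3LYP-D3(BJ)/def2-SVP. At the saddle point the reacting atoms form a ring of five atoms, and its shape is exo. Every other level here is a single point on those geometries.

Two questions stay open. What does a change of level do to the barrier? How high is the barrier at each level?

I fix the convention: the level is B3LYP-D3(BJ)/def2-SVP in the gas phase, the energies are given in electronic energy and a barrier is counted from the separated molecules, unless something else is named.

I take the shifts now, one level at a time. In electronic energy in the gas phase, the change from B3LYP-D3(BJ)/def2-SVP to PBE0-D3(BJ)/def2-TZVP//B3LYP-D3(BJ)/def2-SVP raises the barrier, counted from the separated molecules, by 3.6 kcal/mol. I go on to the next level. In electronic energy in the gas phase, the change from B3LYP-D3(BJ)/def2-SVP to ωB97X-D/6-311+G(d,p)//B3LYP-D3(BJ)/def2-SVP raises the barrier, counted from the separated molecules, by 5.2 kcal/mol.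

Now the barriers themselves. On the geometries optimised at B3LYP-D3(BJ)/def2-SVP, the saddle point's and those of the minima on both sides, the barrier in electronic energy above the separated molecules in the gas phase comes to 11.7 kcal/mol at B3LYP-D3(BJ)/def2-SVP, 15.3 kcal/mol at PBE0-D3(BJ)/def2-TZVP and 16.9 kcal/mol at ωB97X-D/6-311+G(d,p).

The product side comes next. How much energy separates the two sides of the step? The calculation arrives at a reaction energy of -19.0 kcal/mol between the separate, relaxed molecules of the two sides, in electronic energy at B3LYP-D3(BJ)/def2-SVP in the gas phase. I write down beside it a reaction energy of -19.8 kcal/mol between the separate, relaxed molecules of the two sides, in electronic energy at PBE0-D3(BJ)/def2-TZVP//B3LYP-D3(BJ)/def2-SVP in the gas phase. I end with a reaction energy of -21.8 kcal/mol between the separate, relaxed molecules of the two sides, in electronic energy at ωB97X-D/6-311+G(d,p)//B3LYP-D3(BJ)/def2-SVP in the gas phase.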